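How high is the barrier when an aniline nitrogen closes a five-membered ring onto an alkyne held by gold? The step reads `[Au+:3]<-1(<-[P:4](C2CCCCC2)(c2c(cccc2)-c2c(cccc2OC)OC)C2CCCCC2)<-[C:1](#[C:2]1c1cc(ccc1[NH2:5])C(NC1CCCCC1)=O)C>>[Au:3](<-[P:4](c1ccccc1-c1c(cccc1OC)OC)(C1CCCCC1)C1CCCCC1)[C:2]1=[C:1](C)[NH2+:5]c2c1cc(cc2)C(=O)NC1CCCCC1`. The step is the attack of an ortho heteroatom on an aryl alkyne bound to gold. On the alkyne, C1 bears a methyl group and C2 bears an aryl ring, which carries the amino nitrogen N5 on the neighbouring ring carbon and a cyclohexyl amide para to N5. At the start Au3 holds a dimethoxybiphenylyl dicyclohexylphosphine. An arrow shows a ligand atom that lends electrons to the metal, and neighbouring carbons with arrows are held side-on as one unit. In the drawing C1-N5 forms while Au3-C1 breaks. The drawn end has a five-membered ring of C2, C1, N5 and two aryl carbons, with gold on C2 and both hydrogens still on the charged N5. A neural network potential named OrbMol v2 yielded both energies and geometries. The whole is a singly charged cation, taken without a counterion.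

The forecaster saw the drawing, the kind of step, the method and a note on the starting form, but no number. The forecaster reasoned that the electron-rich, bulky phosphine held the gold as a linear cation and left the side-on hold on the alkyne soft, ready to slip toward C2. It judged that slip to be what the step needed, with C2 becoming a firm vinyl carbon on gold while C1, bearing only the methyl, took on positive character and received the attack. N5 seemed a weak donor, its lone pair partly delocalised into the ring and further drained by the para amide. The forecaster also judged the five-membered closure strained, with the rigid aryl tether bending the alkyne substituents and N5 reaching C1 at an awkward angle. From this the forecaster judged the barrier middling and the saddle point fairly late, with Au3-C1 already well stretched as the metal slid onto C2. The end gained a gold-carbon bond and a carbon-nitrogen bond but left the charge on an unrelieved anilinium-type nitrogen, with no aromatic pyrrole until a proton departed, and the forecaster therefore judged the step only modestly downhill in the gas phase.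

OrbMol v2 imitates ωB97M-V/def2-TZVPD, and a small network trained at this level on like steps corrected its electronic energies. The electronic energies hold no zero-point energy. Counting starts at the starting form, with gas-phase electronic energy, unless noted. This step carries a barrier of 19.8 kcal/mol in electronic energy. The path started from one starting conformer. The same path gives a barrier that comes to 19.0 kcal/mol in free energy (298 K, one atmosphere, low modes treated after Grimme). The thermal terms stem from the uncorrected potential. For the barrier in electronic energy the forecast came to 12.0 kcal/mol, 7.8 kcal/mol too low. The end lies 1.6 kcal/mol above the start in electronic energy, and in free energy at 298 K, end minus start is 4.7 kcal/mol. The guess for the end minus the start in electronic energy, -6.0 kcal/mol, was 7.6 kcal/mol too low.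

C2-C1 is 1.22 Å in the first minimum, 1.26 Å at the saddle point and 1.33 Å in the second minimum. Au3-C2 stands at 2.11 Å at the transition state, against 2.28 Å in the first minimum and 2.06 Å in the second minimum. In the first minimum the angle Au3-C2-C1 is 76°, at the saddle point 113°, in the second minimum 126°. Au3-P4 is 2.30 Å in the first minimum, 2.31 Å at the saddle and 2.32 Å in the second minimum. The angle P4-Au3-C2 passes from 169° at the transition state to 176° in the second minimum. C1-N5 is 2.28 Å in the transition structure and 1.52 Å in the second minimum. On C1-N5 at the transition state the forecaster gave 2.05 Å, which is 0.23 Å too short. At the saddle point Au3-C1 comes to 2.85 Å; it is 2.32 Å in the first minimum and 3.04 Å in the second minimum. The guess for Au3-C1 in the transition state, 2.65 Å, lay 0.20 Å too short.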